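The azomethine imine `CC(=O)[N-:5][N+:6](C)=[CH2:4]` carries an acetyl group on N5 and a methyl group on N6, and its third atom, C4, is a bare methylene end. N5 bears the formal negative charge and N6 the formal positive charge. The alkyne `Fc1cc(F)cc([C:3]#[CH:7])c1` has a difluorophenyl ring on C3 and a hydrogen on C7. Drawn in full, the step is `CC(=O)[N-:5][N+:6](C)=[CH2:4].Fc1cc(F)cc([C:3]#[CH:7])c1>>CC(=O)[N:5]1[N:6](C)[CH2:4][C:3](c2cc(F)cc(F)c2)=[CH:7]1`.

As drawn, from left to right, this step is a 1,3-dipolar cycloaddition of an azomethine imine to an alkyne.

Two bonds form, C4-C3 and N5-C7, while C4-N6 drops to a single bond and C3-C7 drops from a triple to a double bond. The product `CC(=O)N1C=C(c2cc(F)cc(F)c2)CN1C` holds a five-membered ring.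

The forecaster reasoned that the two fluorine atoms would pull electron density from the alkyne and trim the barrier. It reasoned that the acetyl group would stabilise the dipole and work against that trim. The forecaster expected two strong sigma bonds to repay the pi bonding given up, and it expected a strongly negative reaction energy. It expected the conjugation lost at the acetyl group to offset part of this.

What follows is electronic energy at ωB97M-V/def2-TZVP on geometries from B3LYP-D3(BJ)/def2-SVP in the gas phase, with each barrier counted from the separated molecules, wherever nothing else is named. The calculation finds a 12.1 kcal/mol barrier at ωB97M-V/def2-TZVP//B3LYP-D3(BJ)/def2-SVP in the gas phase, in electronic energy, above the separated molecules. The blind forecast of 14.0 kcal/mol for the barrier in electronic energy above the separated molecules at ωB97M-V/def2-TZVP//B3LYP-D3(BJ)/def2-SVP in the gas phase lies 1.9 kcal/mol over the calculated value and counts as a hit.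

Zero-point energy comes next, with a 12.9 kcal/mol barrier at ωB97M-V/def2-TZVP//B3LYP-D3(BJ)/def2-SVP in the gas phase, in electronic energy with zero-point energy, above the separated molecules. Enthalpy is the following kind, and the saddle point shows a 12.7 kcal/mol barrier at ωB97M-V/def2-TZVP//B3LYP-D3(BJ)/def2-SVP in the gas phase, in enthalpy, above the separated molecules. Moving to free energy brings a 24.9 kcal/mol barrier at ωB97M-V/def2-TZVP//B3LYP-D3(BJ)/def2-SVP in the gas phase, in free energy (harmonic, 1 atm), above the separated molecules.

The treatment of low modes after Grimme gives each vibration an entropy between that of a harmonic oscillator and that of a free rotor, the closer to the rotor the softer the vibration, while zero-point energy and enthalpy stay harmonic. With that treatment the calculation returns a 26.2 kcal/mol barrier at ωB97M-V/def2-TZVP//B3LYP-D3(BJ)/def2-SVP in the gas phase, in free energy (low modes after Grimme, 1 atm), above the separated molecules. The change of standard state gives a 24.3 kcal/mol barrier at ωB97M-V/def2-TZVP//B3LYP-D3(BJ)/def2-SVP in the gas phase, in free energy (low modes after Grimme, 1 M), above the separated molecules. For the harmonic treatment the corresponding figure is a 23.0 kcal/mol barrier at ωB97M-V/def2-TZVP//B3LYP-D3(BJ)/def2-SVP in the gas phase, in free energy (harmonic, 1 M), above the separated molecules.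

The path closes with a reaction energy of -61.6 kcal/mol at ωB97M-V/def2-TZVP//B3LYP-D3(BJ)/def2-SVP in the gas phase, in electronic energy, between the minima at the two ends of the path. The geometry method yields a reaction energy of -62.7 kcal/mol at B3LYP-D3(BJ)/def2-SVP in the gas phase, in electronic energy, between the minima at the two ends of the path. The calculation also gives a reaction energy of -64.9 kcal/mol at ωB97M-V/def2-TZVP//B3LYP-D3(BJ)/def2-SVP in the gas phase, in electronic energy, between the separate, relaxed molecules of the two sides. The blind forecast of -52.0 kcal/mol for the reaction energy in electronic energy between the separate, relaxed molecules of the two sides at ωB97M-V/def2-TZVP//B3LYP-D3(BJ)/def2-SVP in the gas phase lies 12.9 kcal/mol over the calculated value.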